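`CO[C:7](C)=[C:3]=O.COC(=O)OC[CH:4]=[O:1]>>COC(=O)OC[C@@H:4]1[C@@:7](C)(OC)[C:3](=O)[O:1]1`

`CC[C:7](C)=[C:3]=O.COC(=O)OC[CH:4]=[O:1]>>CC[C@@:7]1(C)[C:3](=O)[O:1][C@@H:4]1COC(=O)OC`

The two reactions drawn here belong to one class: read from left to right, each is a [2+2] cycloaddition of a ketene with a carbonyl compound to a beta-lactone.

In the methoxy member and the ethyl member alike, the carbonyl partner is the aldehyde `COC(=O)OC[CH:4]=[O:1]`. Its carbonyl carbon C4 is double-bonded to O1 and carries one hydrogen and a methylene group, and that methylene group bears the oxygen of a methyl carbonate. The ketene is `CO[C:7](C)=[C:3]=O` in the methoxy member and `CC[C:7](C)=[C:3]=O` in the ethyl member. In each ketene, C3 is the central carbon, double-bonded to C7 on one side and to its own oxygen on the other, and C7 carries a methyl group. Two bonds form in each reaction, C7-C4 and C3-O1, and no bond breaks. C7-C3 drops to a single bond, and C4-O1 drops to a single bond. The one group that differs is the other substituent on C7: a methoxy group in the methoxy member, an ethyl group in the ethyl member. It stands directly on a reacting atom, C7, where the new bond to C4 forms. The products are the beta-lactones `COC(=O)OC[C@H:4]1[O:1][C:3](=O)[C@:7]1(C)OC` from the methoxy member and `CC[C@@:7]1(C)[C:3](=O)[O:1][C@@H:4]1COC(=O)OC` from the ethyl member. Each holds a four-membered ring. Its ring atoms are C4, C7, C3 and O1, with C3 bearing a carbonyl oxygen, and C4 and C7 are stereocentres as drawn.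

Every barrier below is computed at B3LYP-D3(BJ)/def2-SVP in the gas phase; a barrier means, for both members, the height above the separated molecules; the geometries come from B3LYP-D3(BJ)/def2-SVP for both kinds of energy, the harmonic frequencies from the same level; which barrier is the lower is said only for gaps over 1.0 kcal/mol; the free energies are for 298.15 K, each molecule taken as an ideal gas at 1 atm; at the saddle point the two molecules move as one: of two molecules' translation and rotation only one molecule's is left, and the free energy counts that loss where the electronic energy does not. In electronic energy the calculation gives 9.3 kcal/mol for the methoxy member and 18.9 kcal/mol for the ethyl member: the two lie 9.6 kcal/mol apart, and the methoxy member has the lower barrier. In free energy one finds a barrier of 24.5 kcal/mol for the methoxy member and of 34.7 kcal/mol for the ethyl member: the methoxy member has the lower barrier, by 10.2 kcal/mol. Going from electronic energy to free energy, the barrier of the methoxy member moves by +15.2 kcal/mol, that of the ethyl member by +15.8 kcal/mol; the gap, the ethyl member's barrier less the methoxy member's, goes from +9.6 kcal/mol to +10.2 kcal/mol: a move of 0.6 kcal/mol. With 461 pairs of 357 reactions of this class counted, the same change of the kind of energy moves a barrier by 14.1 kcal/mol in the median and a pair's gap by 0.3 kcal/mol, sizes without sign; eight of ten gaps move by 0.8 kcal/mol or less; counted over the 338 pairs whose gap is called in electronic energy: the same order in free energy in 325, the other order in none, too close to call in 13; this pair is one of those counted. With a further pair of the class in view, the gap in electronic energy carries over to free energy as it is, within 0.8 kcal/mol in eight cases of ten; against a gap's 0.3 kcal/mol, a barrier's own median move is 14.1 kcal/mol: twice as much or more; these numbers are on the change of the kind of energy alone, not on how true the harmonic treatment is. This pair's own move of the gap, 0.6 kcal/mol, lies within the 0.8 kcal/mol that covers eight cases of ten; the order of the two holds, with the methoxy member the lower in electronic energy as in free energy.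

How often such an estimate holds was counted on some computed cases of the class; for further cases it may hold less often.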